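Start with what sits on the reacting atoms in the drawing: `CO[C:1](OC)=[C:2]=O.C[C:4]#[CH:3]>>CO[C:1]1(OC)[C:2](=O)[CH:3]=[C:4]1C`. The step drawn here, read from left to right, is a [2+2] cycloaddition of a ketene with an alkyne to a cyclobutenone. The ketene is dimethoxyketene: C1 is its terminal carbon and carries two methoxy groups, each joined through oxygen, and C1 is double-bonded to C2, the central carbon, which also has a double bond to oxygen. The alkyne is propyne: C3 is the terminal carbon and carries one hydrogen, C4 is the internal carbon and carries a methyl group, and C3-C4 is the triple bond. Two new bonds form between the molecules. C1-C4 joins the dimethoxy carbon to the methyl-bearing alkyne carbon, and C2-C3 joins the central ketene carbon to the hydrogen-bearing alkyne carbon. C1-C2 drops to a single bond. C3-C4 is a double bond in the product. The product's four-membered ring holds C1, C2, C3 and C4. Barriers are told in electronic energy, at B3LYP-D3(BJ)/def2-SVP; barriers are heights above the separated molecules; the structures are the gas-phase ones throughout, and a solvent model is laid on them in single-point calculations. This step's barrier is 6.7 kcal/mol in the gas phase and 6.6 kcal/mol in a conductor-like polarizable continuum model of acetonitrile; that makes a shift of -0.1 kcal/mol. In the class as counted, 80 steps, this change of medium moves the barrier by -1.7 kcal/mol in the median; -3.2 kcal/mol to -0.4 kcal/mol covers eight of ten steps; this step belongs to those counted and lies above that span. Should a further step of the class come up, the class's rule gives that step's barrier in the conductor-like model of acetonitrile as the one in the gas phase less 1.7 kcal/mol; the margin that goes with the estimate is 1.5 kcal/mol, the farthest that the span runs from its median; the margin takes up the spread of the shift: how near a continuum model comes to a real solvent is another matter; the margin of this class is larger than half of its median shift (1.5 kcal/mol against 1.7 kcal/mol): in eight of ten counted steps the barrier shifts the same way, by -3.2 kcal/mol at one end and -0.4 kcal/mol at the other. This step's barrier by the rule is 6.7 kcal/mol less 1.7 kcal/mol, which is 5.0 kcal/mol; the calculation in the conductor-like model of acetonitrile gives 6.6 kcal/mol, a distance of 1.6 kcal/mol, outside the margin; without the 1.7 kcal/mol of the rule the gap is 0.1 kcal/mol, the smaller of the two: here the 1.7 kcal/mol takes the estimate further off.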